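In `C[c:1]1[n:8][cH:4][cH:5][n:9][n:6]1.CS[CH:11]=[CH2:10]>>CS[C@H:11]1[C@H:5]2[CH:4]=[N:8][C@:1](C)([N:6]=[N:9]2)[CH2:10]1`, the ring carbon C1 carries a methyl group and stands between N6 and N8, while C5 carries a hydrogen and stands between C4 and N9. On the alkene, C11 bears the methylthio group and C10 is the methylene end. Two bonds form, C1-C10 and C5-C11, and C10-C11 drops to a single bond. The product has double bonds at N6-N9 and N8-C4. The step drawn here, read from left to right, is a Diels-Alder reaction of an azine with an alkene.

From the structures the forecaster reasoned that the three ring nitrogens would pull density away from the ring carbons and that sulfur would push density onto C10. It reasoned that the methyl group on C1 would raise the barrier slightly by donating weakly into the ring. The forecaster argued that the lone pair on sulfur would keep the electronic match favourable. The barrier should therefore lie below that of an unactivated alkene adding to an unactivated diene. The forecaster reasoned that two new sigma bonds would be bought with two pi bonds and with the stabilization of the ring. It thought that the azo linkage and the imine left in the product would limit the gain. The adduct should therefore sit below the separated molecules.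

As a footing for the numbers, the level is ωB97M-V/def2-TZVP//B3LYP-D3(BJ)/def2-SVP in the gas phase and the energies are given in electronic energy, unless something else is named; a barrier is counted from the separated molecules. The calculation gives a barrier of 21.3 kcal/mol in electronic energy above the separated molecules at ωB97M-V/def2-TZVP//B3LYP-D3(BJ)/def2-SVP in the gas phase. The blind forecast of 23.0 kcal/mol for the barrier in electronic energy above the separated molecules at ωB97M-V/def2-TZVP//B3LYP-D3(BJ)/def2-SVP in the gas phase was 1.7 kcal/mol too high, which counts as a hit.

Zero-point energy is the vibrational energy that remains in a molecule at its lowest vibrational level. With this term the step has a barrier of 23.2 kcal/mol in electronic energy with zero-point energy above the separated molecules at ωB97M-V/def2-TZVP//B3LYP-D3(BJ)/def2-SVP in the gas phase. The next kind of energy brings a barrier of 22.2 kcal/mol in enthalpy above the separated molecules at ωB97M-V/def2-TZVP//B3LYP-D3(BJ)/def2-SVP in the gas phase. Then comes a barrier of 37.4 kcal/mol in free energy (harmonic, 1 atm) above the separated molecules at ωB97M-V/def2-TZVP//B3LYP-D3(BJ)/def2-SVP in the gas phase. A different treatment of the low modes yields a barrier of 37.3 kcal/mol in free energy (low modes after Grimme, 1 atm) above the separated molecules at ωB97M-V/def2-TZVP//B3LYP-D3(BJ)/def2-SVP in the gas phase. A change of standard state completes the series with a barrier of 35.4 kcal/mol in free energy (low modes after Grimme, 1 M) above the separated molecules at ωB97M-V/def2-TZVP//B3LYP-D3(BJ)/def2-SVP in the gas phase.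

The count also has a second starting point. From there the step shows a barrier of 27.0 kcal/mol in electronic energy above the complex of the two partners at ωB97M-V/def2-TZVP//B3LYP-D3(BJ)/def2-SVP in the gas phase. The corresponding figure for the last kind of energy is a barrier of 29.9 kcal/mol in free energy (low modes after Grimme, 1 M) above the complex of the two partners at ωB97M-V/def2-TZVP//B3LYP-D3(BJ)/def2-SVP in the gas phase. The two zeros also stand apart at the level used for the geometries. Counted from the complex of the two partners the barrier in electronic energy at B3LYP-D3(BJ)/def2-SVP in the gas phase is 8.3 kcal/mol higher than counted from the separated molecules. One caution: in a basis of this size each partner borrows the other's basis functions once the two are close, which lowers the complex and the transition state by a few kcal/mol against the separated molecules (basis-set superposition).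

The step ends with a -16.4 kcal/mol reaction energy in electronic energy between the separate, relaxed molecules of the two sides at ωB97M-V/def2-TZVP//B3LYP-D3(BJ)/def2-SVP in the gas phase. The blind forecast of -11.0 kcal/mol for the reaction energy in electronic energy between the separate, relaxed molecules of the two sides at ωB97M-V/def2-TZVP//B3LYP-D3(BJ)/def2-SVP in the gas phase was 5.4 kcal/mol too high. The path itself spans a -10.2 kcal/mol reaction energy in electronic energy between the minima at the two ends of the path at ωB97M-V/def2-TZVP//B3LYP-D3(BJ)/def2-SVP in the gas phase. Beside it stands a -3.7 kcal/mol reaction energy in electronic energy between the minima at the two ends of the path at B3LYP-D3(BJ)/def2-SVP in the gas phase.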